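Exam question: for the step `O=C1CC[N+:9](=[CH2:5])[N-:1]1.C1C[C:3](=[O:7])CCO1>>O=C1CC[N:9]2[CH2:5][C:3]3(CCOCC3)[O:7][N:1]12`, which bonds change, where does the transition state lie, and do the new bonds form together or one after the other?

The answer starts from the structures. The species `[CH2:5]=[N+:9]1CCC(=O)[N-:1]1` is a five-membered ring that holds a carbonyl group, two methylene groups and two nitrogen atoms. In it, N9 carries the positive formal charge and is joined by a double bond to the methylene end C5, which stands outside the ring. N1 carries the negative formal charge, sits next to N9 and is bonded to the carbonyl carbon of that ring. The partner `[O:7]=[C:3]1CCOCC1` is a six-membered ring with one ring oxygen atom and a carbonyl group opposite it. Its carbonyl carbon C3 has a methylene group on each side and carries O7 by a double bond.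

Two bonds must form. C5-C3 joins the methylene end to the carbonyl carbon, and N1-O7 joins the negatively charged nitrogen to the carbonyl oxygen. C5-N9 drops to a single bond, and C3-O7 drops to a single bond. The product `O=C1CC[N:9]2[CH2:5][C:3]3(CCOCC3)[O:7][N:1]12` holds a new five-membered ring, and the two rings of the reactants remain. The new ring is made up of N9, C5, C3, O7 and N1, and C3 is shared with the ring that came from the partner.

As drawn, from left to right, this step is a 1,3-dipolar cycloaddition of an azomethine imine to a carbonyl group. This way round is one of two ways in which these two partners could add; calculation alone does not settle which way such partners take in an experiment.

The path itself can now be followed from the reactant end. What follows is electronic energy at B3LYP-D3(BJ)/def2-SVP in the gas phase, with each barrier counted from the complex of the two partners, wherever nothing else is named. Charges are IAO charges and bond orders are Wiberg bond orders in the IAO basis. The path runs in one stage.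

Where on the path does the transition state lie? The transition state is reached at 51% of the stretch of the path in which the bonds change. How far have the two forming bonds come by then? The two forming bonds have made 52% of their change in bond order at the transition state, on average: by that measure (under 40% early, over 60% late) it is central; where it lies on the way, in per cent of the stretch, is another measure. The climb comes out as a barrier of 32.6 kcal/mol above the complex of the two partners, in electronic energy at B3LYP-D3(BJ)/def2-SVP in the gas phase. Beside it stands a barrier of 33.9 kcal/mol above the complex of the two partners, in electronic energy at ωB97M-V/def2-TZVP//B3LYP-D3(BJ)/def2-SVP in the gas phase.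

At this saddle point the atoms to look at are C5 and C3, then N1 and O7: at 51% of the stretch of the path in which the bonds change, the electronic energy at B3LYP-D3(BJ)/def2-SVP in the gas phase is 32.6 kcal/mol above the complex of the two partners, with C5-C3 at 1.77 Å (bond order 0.67), N1-O7 at 2.18 Å (0.28).

Do C5-C3 and N1-O7 change together or one after the other? Along the path N1-O7 lags behind C5-C3. C5-C3 reaches half of its change at 42% of the stretch of the path in which the bonds change, and N1-O7 reaches half of its change at 66% of that stretch.

The pair to look at again is C5-C3 with N1-O7: at 99% of the stretch of the path in which the bonds change, the electronic energy at B3LYP-D3(BJ)/def2-SVP in the gas phase is 30.0 kcal/mol above the complex of the two partners, with C5-C3 at 1.58 Å (bond order 0.93), N1-O7 at 1.59 Å (0.78). From the point at 99% of that stretch the energy has 3.0 kcal/mol yet to fall to the minimum at the product end of the path. Next comes a reaction energy of 27.0 kcal/mol between the minima at the two ends of the path, in electronic energy at B3LYP-D3(BJ)/def2-SVP in the gas phase. On the same geometries the more reliable ωB97M-V/def2-TZVP gives this step a reaction energy of +18.9 kcal/mol.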